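`C[C:7]#[N+:6][CH2-:2].C[C:5]#[C:4]c1cccnc1`

Methyl groups sit on C7 and C5, and a pyridine ring sits on C4, in the reaction as drawn, `C[C:7]#[N+:6][CH2-:2].C[C:5]#[C:4]c1cccnc1>>C[C:7]1=[N:6][CH2:2][C:5](C)=[C:4]1c1cccnc1`. As drawn, from left to right, this step is a 1,3-dipolar cycloaddition of a nitrile ylide to an alkyne. In the ylide `[CH2-:2][N+:6]#[C:7]C`, N6 carries the formal positive charge and stands between C7, to which it is triply bonded, and C2, a methylene end that carries the formal negative charge. In the alkyne `C[C:5]#[C:4]c1cccnc1`, a triple bond joins C4 to C5, and the pyridine ring is attached through the ring carbon meta to its nitrogen. Two bonds form: C7-C4 joins the nitrile carbon of the ylide to the alkyne carbon bearing the pyridine ring, and C2-C5 joins the methylene end to the alkyne carbon bearing the methyl group. C4-C5 drops to a double bond. New in the product `C[C:7]1=[N:6][CH2:2][C:5](C)=[C:4]1c1cccnc1` is a five-membered ring containing N6, in which C7 is doubly bonded to N6 and C2 is a ring methylene, and the formal charges are gone. Barriers from the separated molecules, in electronic energy, in the gas phase, on geometries optimised at B3LYP-D3(BJ)/def2-SVP. From B3LYP/def2-SVP to B3LYP-D3(BJ)/def2-SVP this step's barrier goes from 14.1 kcal/mol to 6.1 kcal/mol: by -8.0 kcal/mol. That move has a median of -6.3 kcal/mol in its class (143 steps computed alike) and runs from -9.1 kcal/mol to -5.2 kcal/mol in eight of ten: this step lies inside that span. The barrier at B3LYP-D3(BJ)/def2-SVP of a next step computed alike is estimated by its barrier at B3LYP/def2-SVP with the class's median added, give or take 2.8 kcal/mol: of the steps counted, eight of ten or more bear that out. Two distances for this step: 8.0 kcal/mol between its barriers at B3LYP/def2-SVP and at B3LYP-D3(BJ)/def2-SVP as they stand, 1.7 kcal/mol once the median is added (7.8 kcal/mol): the latter is within the allowance. This step is itself among the 143 steps counted.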